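`Cc1cccc[n:1]1.CCC[CH2:3][Cl:2]`

Let us start with what stands on the board. N1 is the nitrogen of a six-membered ring, and the ring carbon next to it carries a methyl group. C3 is the methylene end of a straight four-carbon chain, and it carries Cl2. Here is the step as drawn: `Cc1cccc[n:1]1.CCC[CH2:3][Cl:2]>>CCC[CH2:3][n+:1]1ccccc1C.[Cl-:2]`. So N1-C3 forms, C3-Cl2 breaks, and two neutral molecules become a ring cation with its positive charge on N1 and a chloride anion. The step drawn here, read from left to right, is a Menshutkin-type alkylation of an azine at nitrogen by an alkyl halide.

What would someone expect who sees only these structures? The forecaster pictured a backside displacement at C3. The forecaster reasoned that a primary carbon should be easy to reach from the back. It thought that chloride would be only a moderate leaving group, and that a fairly strong carbon-chlorine bond would keep the barrier up. It expected the methyl group to help slightly by raising the electron density at N1. It also expected that group to stand in the way of the incoming chain, and it judged this penalty to outweigh the small electronic gain. The forecaster concluded that the barrier should lie above that of the same ring without the methyl group.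

The forecaster then turned to the far end of the step. It reasoned that the medium should strongly stabilise the separated ions. It argued that the medium could not fully make up for the broken carbon-chlorine bond and a bare chloride. It assumed that the neutral complex would already enjoy some stabilisation of its own. It expected the methyl group to trim the driving force in the cation. The forecaster concluded that the step should end below the complex of the two partners.

We need a convention before any number goes up. The level is ωB97M-V/def2-TZVP//B3LYP-D3(BJ)/ma-def2-SVP (with p functions on hydrogen) in a conductor-like polarizable continuum model of acetonitrile and the energies are given in electronic energy, unless something else is named; a barrier is counted from the complex of the two partners; the geometries were optimised in that medium too.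

Now the climb itself. The calculation finds a barrier in electronic energy above the complex of the two partners at ωB97M-V/def2-TZVP//B3LYP-D3(BJ)/ma-def2-SVP (with p functions on hydrogen) in a conductor-like polarizable continuum model of acetonitrile that comes to 23.2 kcal/mol. The blind forecast of 27.0 kcal/mol for the barrier in electronic energy above the complex of the two partners at ωB97M-V/def2-TZVP//B3LYP-D3(BJ)/ma-def2-SVP (with p functions on hydrogen) in a conductor-like polarizable continuum model of acetonitrile came out 3.8 kcal/mol too high.

We keep the same saddle point and change only the kind of energy. Zero-point energy is the next thing to bring in. With it, we write a barrier in electronic energy with zero-point energy above the complex of the two partners at ωB97M-V/def2-TZVP//B3LYP-D3(BJ)/ma-def2-SVP (with p functions on hydrogen) in a conductor-like polarizable continuum model of acetonitrile that comes to 22.8 kcal/mol. Enthalpy comes next, with a barrier in enthalpy above the complex of the two partners at ωB97M-V/def2-TZVP//B3LYP-D3(BJ)/ma-def2-SVP (with p functions on hydrogen) in a conductor-like polarizable continuum model of acetonitrile that comes to 22.4 kcal/mol. Free energy is the next kind, and the harmonic treatment gives a barrier in free energy (harmonic, 1 atm) above the complex of the two partners at ωB97M-V/def2-TZVP//B3LYP-D3(BJ)/ma-def2-SVP (with p functions on hydrogen) in a conductor-like polarizable continuum model of acetonitrile that comes to 24.2 kcal/mol.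

The harmonic treatment is not the only one for the soft vibrations. The treatment of low modes after Grimme lets the entropy of each vibration lie between that of a harmonic oscillator and that of a free rotor, closer to the rotor the softer the vibration, while zero-point energy and enthalpy stay harmonic. That treatment brings us to a barrier in free energy (low modes after Grimme, 1 atm) above the complex of the two partners at ωB97M-V/def2-TZVP//B3LYP-D3(BJ)/ma-def2-SVP (with p functions on hydrogen) in a conductor-like polarizable continuum model of acetonitrile that comes to 23.4 kcal/mol.

The last thing to change is the standard state. For the harmonic free energy, we now write a barrier in free energy (harmonic, 1 M) above the complex of the two partners at ωB97M-V/def2-TZVP//B3LYP-D3(BJ)/ma-def2-SVP (with p functions on hydrogen) in a conductor-like polarizable continuum model of acetonitrile that comes to 24.2 kcal/mol. With the low modes after Grimme, the board carries a barrier in free energy (low modes after Grimme, 1 M) above the complex of the two partners at ωB97M-V/def2-TZVP//B3LYP-D3(BJ)/ma-def2-SVP (with p functions on hydrogen) in a conductor-like polarizable continuum model of acetonitrile that comes to 23.4 kcal/mol.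

Now to where the step leads, with N1-C3 formed and chloride gone from C3. The step ends with a reaction energy in electronic energy between the minima at the two ends of the path at B3LYP-D3(BJ)/ma-def2-SVP (with p functions on hydrogen) in a conductor-like polarizable continuum model of acetonitrile that comes to -22.6 kcal/mol. We then have a reaction energy in electronic energy between the minima at the two ends of the path at ωB97M-V/def2-TZVP//B3LYP-D3(BJ)/ma-def2-SVP (with p functions on hydrogen) in a conductor-like polarizable continuum model of acetonitrile that comes to -15.1 kcal/mol. The blind forecast of -5.0 kcal/mol for the reaction energy in electronic energy between the minima at the two ends of the path at ωB97M-V/def2-TZVP//B3LYP-D3(BJ)/ma-def2-SVP (with p functions on hydrogen) in a conductor-like polarizable continuum model of acetonitrile came out 10.1 kcal/mol too high.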